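I am looking at `COC(=O)C[C:3]1=[CH:9][C@H:1]([B:2]2OCCO2)[CH:4]=[CH:6]1>>COC(=O)C[C:3]1=[CH:6][C@@H:4]([B:2]2OCCO2)[CH:1]=[CH:9]1`: what has to happen to the bonds there, and what barrier does the step have?

Start with the bonds that have to be made and broken: B2-C4 forms and B2-C1 breaks. As drawn, from left to right, this step is a [1,5]-sigmatropic shift of a boryl group around a cyclopentadiene ring. The two sides of this step are mirror images of one molecule, which a drawing without stereo marks does not show: the step is degenerate.

Now read the left side of the reaction. Its carbon ring has five members and runs C1, C9, C3, C6, C4 and back to C1, with double bonds at C3-C9 and C4-C6. C1 is the saturated ring carbon: it bears a hydrogen and the boron atom B2, and its ring neighbours are C9 and C4. B2 belongs to a ring of its own, also of five members, made of boron, two oxygens and two carbons. C4, the atom that takes up boron, is a ring carbon of a double bond and bears one hydrogen. C3 carries a methylene group that leads on to a methyl ester.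

On the right side, C4 is the saturated ring carbon and bears a hydrogen and B2, while C1, with its hydrogen, stands in a double bond. C1-C9 rises to a double bond, C6-C3 rises to a double bond, C4-C6 drops to a single bond and C3-C9 drops to a single bond.

Counted from the reactant at its lowest located minimum: electronic energies, gas phase, geometries from B3LYP-D3(BJ)/def2-SVP throughout. This step's barrier reads 11.8 kcal/mol at B3LYP-D3(BJ)/def2-SVP and 12.6 kcal/mol at ωB97M-V/def2-TZVP, a move by +0.8 kcal/mol. In its class the 92 steps computed alike have a median move of -0.7 kcal/mol; eight of ten are found in the span from -2.2 kcal/mol to +0.2 kcal/mol: this step lies over the upper end of that span. The allowance is larger than the size of the class's median move, -0.7 kcal/mol, and carries more weight; what carries over to a next step computed alike is the barrier at B3LYP-D3(BJ)/def2-SVP plus the class's median, with an allowance of 1.5 kcal/mol, as an estimate of the barrier at ωB97M-V/def2-TZVP: among the steps counted the allowance covered eight of ten or more. Taken as it is, this step's barrier at B3LYP-D3(BJ)/def2-SVP misses the one at ωB97M-V/def2-TZVP by 0.8 kcal/mol; the median puts the sum at 11.1 kcal/mol, a distance of 1.5 kcal/mol: within the allowance; for this one step adding the median widens the miss; the allowance is the longer of the span's two sides from the median, so a step beyond the end nearer the median can still lie within the allowance. This step does not belong to the 92 steps counted.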